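`O=[C:4]1[C@H:7]2[C@@H](c3ccc(C(F)(F)F)cc3)C[C@H:8]([CH:3]=[CH:6]2)[O:1]1>>O=[C:4]=[O:1].FC(F)(F)c1ccc([C@H]2C[CH:8]=[CH:3][CH:6]=[CH:7]2)cc1`

`C[Si](C)(C)O[C@@H]1C[C@H:8]2[CH:3]=[CH:6][C@@H:7]1[C:4](=O)[O:1]2>>O=[C:4]=[O:1].C[Si](C)(C)O[C@@H]1C[CH:8]=[CH:3][CH:6]=[CH:7]1`

The pair shown is made of two reactions of a single class: each time, from left to right as drawn, a retro-Diels-Alder loss of carbon dioxide from the bicyclic adduct of a 2-pyrone and an alkene.

Both reactions share one skeleton and one set of bond changes. The left-hand side of each holds a single bicyclic lactone with the bridgehead carbons C7 and C8, joined by three bridges. The ester bridge consists of C4, which also bears the carbonyl oxygen, and O1, with C4 bonded to C7 and O1 bonded to C8. The alkene bridge consists of C6, bonded to C7, and C3, bonded to C8. The saturated bridge consists of a substituted ring carbon bonded to C7 and a methylene carbon bonded to C8. The right-hand side of each holds two molecules: carbon dioxide, built from C4, O1 and the carbonyl oxygen, and a six-membered carbocycle. Two bonds break: C7-C4 and C8-O1. C7-C6 and C3-C8 rise to double bonds, C6-C3 drops to a single bond, and O1-C4 rises to a double bond. The one group that is changed stands on the substituted ring carbon: the 4-(trifluoromethyl)phenyl member carries a 4-(trifluoromethyl)phenyl group there, and the trimethylsiloxy member carries a trimethylsiloxy group, attached through its oxygen. On both sides of each reaction, that ring carbon is bonded directly to C7, and the methylene carbon links it to C8. The group therefore sits next to C7 and further off from C8.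

Neither the level nor the medium changes: each number is a reaction energy at B3LYP-D3(BJ)/def2-SVP in the gas phase; neither kind of energy has structures of its own: structures and harmonic frequencies are those of B3LYP-D3(BJ)/def2-SVP; a difference of 1.0 kcal/mol or less is too close to call; above that, the lower reaction energy is the more negative or less positive one; for both members the reaction energy is taken between the separate, relaxed molecules of the two sides, right-hand side less left-hand side; free energy is meant at 298.15 K, with each molecule as an ideal gas at 1 atm; one molecule ends as two in both reactions: translation and rotation are gained at the cost of vibration, a gain of entropy that the free energy counts and the electronic energy does not.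

The 4-(trifluoromethyl)phenyl member has a reaction energy of -3.5 kcal/mol in electronic energy, the trimethylsiloxy member one of -0.8 kcal/mol: a difference of 2.7 kcal/mol, and the 4-(trifluoromethyl)phenyl member lies lower.

The 4-(trifluoromethyl)phenyl member's reaction energy in free energy amounts to -19.9 kcal/mol, the trimethylsiloxy member's to -17.4 kcal/mol, so that the 4-(trifluoromethyl)phenyl member lies 2.5 kcal/mol lower.

The trimethylsiloxy member's reaction energy less the 4-(trifluoromethyl)phenyl member's equals the energy of an exchange on paper, in which the trimethylsiloxy member's reaction runs forwards and the 4-(trifluoromethyl)phenyl member's backwards.

The shifts from electronic energy to free energy are -16.4 kcal/mol (the 4-(trifluoromethyl)phenyl member) and -16.6 kcal/mol (the trimethylsiloxy member); with its sign, the difference is +2.7 kcal/mol before and +2.5 kcal/mol after the change, 0.2 kcal/mol apart.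

The count for this class covers 107 pairs built from 109 reactions: a reaction energy shifts by 15.3 kcal/mol in the median, a difference by 0.3 kcal/mol (sizes only); eight in ten differences change by 0.8 kcal/mol at most; 50 pairs can be ranked in electronic energy, and in free energy the ranking is unchanged in 47, reversed in none and lost, as too close, in 3; the pairs counted for the class include this pair.

If a further pair from the class is to be judged, take the difference in free energy to be its value in electronic energy: within 0.8 kcal/mol of that value eight times out of ten; of the 50 ranked pairs the ranking survives in 47; for a single reaction energy the median shift is 15.3 kcal/mol: at least twice a difference's 0.3 kcal/mol; the counts compare one setting with the other and give no verdict on the harmonic treatment.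

This pair: a change of 0.2 kcal/mol in the difference, within the 0.8 kcal/mol that covers eight pairs in ten; and the 4-(trifluoromethyl)phenyl member keeps the lower reaction energy from electronic energy to free energy.

How often such an estimate holds was counted on some computed cases of the class; for further cases it may hold less often.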